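A: Take `C/[C:3](=[CH:9]/[C:6](C1OCCO1)=[O:1])[O:2][CH:8]=O>>C[C:3](/[CH:9]=[C:6](/C1OCCO1)[O:1][CH:8]=O)=[O:2]`. The bond to make is O1-C8 and the bond to break is O2-C8, and both of them end at the formyl carbon, C8.

B: And the atoms between the two oxygens?

A: They run O2, C3, C9, C6, O1. C3-O2 rises to a double bond. C6-C9 rises to a double bond. O1-C6 drops to a single bond. C9-C3 drops to a single bond. The methyl group stays on C3, the five-membered ring with its two oxygens stays on C6, and C8 keeps its hydrogen and its own double-bonded oxygen.

A: As drawn, from left to right, this step is a 1,5-shift of an acyl group between the two oxygens of an enol ester of a 1,3-dicarbonyl compound.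

B: Where was the geometry found?

A: The saddle point and the minima on both sides were optimised at B3LYP-D3(BJ)/def2-SVP in the gas phase. Every other level here is a single point on those geometries.

B: Then two questions stay open. How high is this one saddle point above the reactant at each level? And how far does each level stand from the number of the geometry's own level?

A: Start with the convention: energies are given in electronic energy at B3LYP-D3(BJ)/def2-SVP in the gas phase, unless something else is named, and a barrier is counted from the reactant at its lowest located minimum. The passage of C8 from O2 to O1 meets an 11.4 kcal/mol barrier in electronic energy above the reactant at its lowest located minimum at B3LYP-D3(BJ)/def2-SVP in the gas phase.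

B: And at B3LYP/def2-SVP?

A: That single point gives a 10.9 kcal/mol barrier in electronic energy above the reactant at its lowest located minimum at B3LYP/def2-SVP//B3LYP-D3(BJ)/def2-SVP in the gas phase.

B: And at PBE0-D3(BJ)/def2-TZVP?

A: There the calculation finds a 9.6 kcal/mol barrier in electronic energy above the reactant at its lowest located minimum at PBE0-D3(BJ)/def2-TZVP//B3LYP-D3(BJ)/def2-SVP in the gas phase.

B: At M06-2X/6-311+G(d,p)?

A: This single point places the saddle point at a 14.7 kcal/mol barrier in electronic energy above the reactant at its lowest located minimum at M06-2X/6-311+G(d,p)//B3LYP-D3(BJ)/def2-SVP in the gas phase.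

B: And finally ωB97M-V/def2-TZVP?

A: For that one the computed value is a 12.6 kcal/mol barrier in electronic energy above the reactant at its lowest located minimum at ωB97M-V/def2-TZVP//B3LYP-D3(BJ)/def2-SVP in the gas phase.

B: Now the two ends of the step. In `C[C:3](=[O:2])/[CH:9]=[C:6](\[O:1][CH:8]=O)C1OCCO1` the formyl group is bonded to O1, and O2 is the carbonyl oxygen on C3. What energy separates that structure from `C/C(=C/C(=O)C1OCCO1)OC=O`?

A: The geometry's own level has a -2.2 kcal/mol reaction energy in electronic energy between the separate, relaxed molecules of the two sides at B3LYP-D3(BJ)/def2-SVP in the gas phase. Next comes a -2.1 kcal/mol reaction energy in electronic energy between the separate, relaxed molecules of the two sides at B3LYP/def2-SVP//B3LYP-D3(BJ)/def2-SVP in the gas phase, and then a -1.6 kcal/mol reaction energy in electronic energy between the separate, relaxed molecules of the two sides at PBE0-D3(BJ)/def2-TZVP//B3LYP-D3(BJ)/def2-SVP in the gas phase. The list closes with a -2.0 kcal/mol reaction energy in electronic energy between the separate, relaxed molecules of the two sides at M06-2X/6-311+G(d,p)//B3LYP-D3(BJ)/def2-SVP in the gas phase and a -2.0 kcal/mol reaction energy in electronic energy between the separate, relaxed molecules of the two sides at ωB97M-V/def2-TZVP//B3LYP-D3(BJ)/def2-SVP in the gas phase.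

B: Back to the saddle point and the second question, with the levels in the same order. What is the shift at B3LYP/def2-SVP?

A: Set against B3LYP-D3(BJ)/def2-SVP, B3LYP/def2-SVP//B3LYP-D3(BJ)/def2-SVP moves the barrier, counted from the reactant at its lowest located minimum, by 0.4 kcal/mol, which counts as about the same, both in electronic energy in the gas phase.

B: And at PBE0-D3(BJ)/def2-TZVP?

A: Set against B3LYP-D3(BJ)/def2-SVP, PBE0-D3(BJ)/def2-TZVP//B3LYP-D3(BJ)/def2-SVP lowers the barrier, counted from the reactant at its lowest located minimum, by 1.8 kcal/mol, both in electronic energy in the gas phase.

B: At M06-2X/6-311+G(d,p)?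

A: Set against B3LYP-D3(BJ)/def2-SVP, M06-2X/6-311+G(d,p)//B3LYP-D3(BJ)/def2-SVP raises the barrier, counted from the reactant at its lowest located minimum, by 3.3 kcal/mol, both in electronic energy in the gas phase.

B: And at ωB97M-V/def2-TZVP?

A: Set against B3LYP-D3(BJ)/def2-SVP, ωB97M-V/def2-TZVP//B3LYP-D3(BJ)/def2-SVP raises the barrier, counted from the reactant at its lowest located minimum, by 1.2 kcal/mol, both in electronic energy in the gas phase.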